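The phenoxy member, `O=[S@@:6]1[CH2:2][C:1](Oc2ccccc2)=[CH:5][CH2:9][O:7]1>>O=[S:6]=[O:7].c1ccc(O[C:1](=[CH2:2])[CH:5]=[CH2:9])cc1`, and the hydrogen member, `O=[S@@:6]1[CH2:2][CH:1]=[CH:5][CH2:9][O:7]1>>O=[S:6]=[O:7].[CH2:2]=[CH:1][CH:5]=[CH2:9]`.

The pair shown is made of two reactions of a single class: from left to right as drawn, a retro-hetero-Diels-Alder loss of sulfur dioxide from a sultine to a diene each time.

One thing separates the two starting rings: C1 carries a phenoxy group in the phenoxy member and a hydrogen in the hydrogen member. On the left of each reaction stands one molecule, a six-membered ring running S6, C2, C1, C5, C9, O7 and back to S6, with a double bond C1-C5 and with S6 also carrying a doubly bonded oxygen. On the right stand two molecules: sulfur dioxide and an open-chain diene. Two bonds are gone on the right, C2-S6 and C9-O7, and no new bond joins atoms that were unconnected on the left. C2-C1 and C5-C9 rise to double bonds, C1-C5 drops to a single bond, and O7-S6 rises to a double bond. On the left, the oxygen of the phenoxy group is attached to C1, an atom of the bonds C2-C1 and C1-C5. That puts the group next to C2, which loses its bond to S6, and one atom removed from C9, which loses its bond to O7. On the right, the group stands on the same carbon, now an inner diene carbon between the methylene end C2 and C5. The hydrogen of the hydrogen member occupies that same position on both sides.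

What is compared throughout is the electronic reaction energy at B3LYP-D3(BJ)/def2-SVP; both reaction energies are defined alike: the difference between the separate, relaxed molecules of the two sides, with the left-hand side subtracted; which member has the lower, that is the more negative, reaction energy is said only for differences above 1.0 kcal/mol; the four numbers rest on the structures optimised in the gas phase.

In the gas phase the phenoxy member shows a reaction energy of 16.7 kcal/mol, the hydrogen member one of 14.4 kcal/mol, so that the hydrogen member lies 2.3 kcal/mol lower.

Taken in a conductor-like polarizable continuum model of toluene, the reaction energy is 16.6 kcal/mol in the phenoxy member's case and 15.0 kcal/mol in the hydrogen member's, so that the hydrogen member lies 1.6 kcal/mol lower.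

The hydrogen member's reaction energy less the phenoxy member's equals the energy of an exchange on paper, in which the hydrogen member's reaction runs forwards and the phenoxy member's backwards.

Between the gas phase and the conductor-like model of toluene the shifts in reaction energy are -0.1 kcal/mol for the phenoxy member, +0.6 kcal/mol for the hydrogen member: the difference goes from -2.3 kcal/mol to -1.6 kcal/mol, a change of 0.7 kcal/mol.

The count for this class covers 240 pairs built from 221 reactions: signs aside, the median is 0.3 kcal/mol for a reaction energy's shift and 0.2 kcal/mol for a difference's change, and 0.4 kcal/mol bounds the change in eight pairs out of ten; a lower member is named in the gas phase in 132 pairs; in the conductor-like model of toluene that member stays lower in 125, gives way in none, and the call is too close in 7; that count includes this pair.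

Given a further pair from this class, no correction is applied: the difference in the gas phase is taken over in the conductor-like model of toluene, and eight times out of ten that misses by 0.4 kcal/mol or less; the ranking is kept in 125 of 132 ranked pairs; for a single reaction energy the median shift is 0.3 kcal/mol, above the difference's 0.2 kcal/mol yet under two times that; the counts compare one setting with the other and give no verdict on the continuum model.

The rule, applied to this pair, misses by 0.7 kcal/mol, outside the 0.4 kcal/mol allowed; in the gas phase as in the conductor-like model of toluene, the lower reaction energy belongs to the hydrogen member.

How often such an estimate holds was counted on some computed cases of the class; for further cases it may hold less often.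

A basis as small as def2-SVP describes oxidised sulfur poorly. With the geometries unchanged, a better level, ωB97M-V/def2-TZVP, gives gas-phase reaction energies of +9.4 kcal/mol for the phenoxy member and +8.8 kcal/mol for the hydrogen member. By those values the two reaction energies are too close to rank. In toluene, by the same solvent shifts as above, they become +9.3 kcal/mol for the phenoxy member and +9.4 kcal/mol for the hydrogen member, so there the two reaction energies are too close to rank.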